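Question: for the reaction `O[C:9](O)=[O:1].CC[CH:4]([OH:6])[CH2:5]C>>CC[CH:4]=[O:6].C[CH2:5][C:9](O)(O)[OH:1]`, what does a reader of the bare structures forecast for the barrier, for the position of H6 and for the look of the transition state, and what does the calculation give?

The reactants are `[O:1]=[C:9](O)O` and `CC[CH:4]([OH:6])[CH2:5]C`, the products `CC[CH:4]=[O:6]` and `C[CH2:5][C:9](O)(O)[OH:1]`. Between the drawn structures C9-C5 forms and O1-H6 forms, while C5-C4 breaks and H6-O6 breaks. The reacting atoms make a ring of six atoms at the transition state.

The forecaster thought at once of a group transfer in which a saturated carbon would be the migrating group. It reasoned that an alkyl group should be a poor migrating partner. The forecaster pictured C5 as partly detached from C4 and only weakly bound to C9, and it expected that carbon to carry negative charge with no neighbouring group to stabilise it. The forecaster argued that the two hydroxyl groups on C9 would donate into that carbon, so that it should be a reluctant electrophile. From these two handicaps the forecaster concluded that the barrier should be very high. The forecaster judged that the bonds made would be of the same types as the bonds given up, and it thought that the new carbonyl group would offset the one that is lost. The forecaster inferred that the two sides should lie close in energy, so the transition state should be central. For the hydrogen the forecaster expected a position almost equidistant between the two oxygens, slightly closer to O6.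

Bond orders (Wiberg, IAO basis) and IAO charges are ours, at B3LYP-D3(BJ)/def2-SVP on the geometries of the RGD1 data set. The saddle point and the energies are that set's own: electronic energies at B3LYP-D3/TZVP in the gas phase, each side as the set optimised it, each molecule on its own. The set assigned the saddle point to this reaction with a trained classifier, and it reports no path followed from it at a DFT level.

The hydrogen is taken up at the acceptor oxygen. The optimised saddle point has O1-H6 at 1.16 Å at the transition state. On that distance, the forecast of 1.26 Å for O1-H6 was 0.10 Å too long, which counts as a hit. Toward the oxygen that gives the hydrogen up, the same structure shows H6-O6 at 1.21 Å. The forecast of 1.20 Å for H6-O6 was 0.01 Å too short, which counts as a hit. The hydrogen nonetheless sits slightly closer to O1, so the guess that it would be closer to O6 does not hold. The two carbon-carbon contacts of the ring come next: the geometry places C9-C5 at 2.22 Å and C5-C4 at 2.30 Å.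

The bond orders say what these distances amount to. Among the forming bonds, the bond order of C9-C5 at the transition state, 0.40, is smaller than that of O1-H6, 0.46. Among the breaking bonds, the bond order of C5-C4 at the transition state, 0.37, and that of H6-O6, 0.40, are about the same. As shares of each bond's change, C9-C5 has made 42% of its change in bond order at the transition state, and C5-C4 has made 63% of its change in bond order. For the ring as a whole, the four forming and breaking bonds have made 53% of their change in bond order on average. As to where the saddle point stands between the two sides, the blind forecast that the transition state would be central holds: the transition state is central.

The energies remain. Between the two sides the calculation finds a 5.3 kcal/mol reaction energy. At this level, for the separate molecules, that is more uphill than the forecaster's guess that the two sides would lie close in energy. The back reaction has a reverse barrier of 62.1 kcal/mol above the separate products. In the forward direction the saddle point stands at a barrier above the separate reactants that comes to 67.3 kcal/mol. Against this figure, the blind forecast of 62.0 kcal/mol for the barrier was 5.3 kcal/mol too low.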